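Look at the two molecules before anything else. The diene `Br/[CH:2]=[CH:4]/[CH:1]=[CH2:3]` is a chain of four carbons, C2, C4, C1 and C3. A bromine atom sits on the C2 end, and the C3 end is a plain methylene group. The partner `N#C/[CH:6]=[CH:7]/C#N` has one carbon-carbon double bond, C6-C7, and each of these carbons bears a cyano group, the two groups being trans to one another.

Which bonds must change? C3-C6 forms and C2-C7 forms, and a ring of six carbons is the result. Inside the old diene, C1-C4 rises to a double bond, while C3-C1 drops to a single bond and C4-C2 drops to a single bond. C6-C7 drops to a single bond as well. You will find this list identical for the two paths.

Where, then, is the fork? It lies in the stereocentres of the product. Path 1 ends at `N#C[C@H:7]1[C@H:2](Br)[CH:4]=[CH:1][CH2:3][C@@H:6]1C#N` and path 2 at `N#C[C@@H:7]1[C@H:2](Br)[CH:4]=[CH:1][CH2:3][C@H:6]1C#N`. C2 carries the same descriptor in the two labelled products, and the descriptors at C6 and C7 are both inverted.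

What would you say from the drawings alone? The forecaster reasoned that path 2 would bring the bromine on C2 and the cyano group on C7 onto the same side of the new ring. It thought that the two groups would then be near each other across C2-C7 at the transition state, and that they would repel each other. The forecaster argued that whatever one cyano group contributes over the diene would be available on either path and should cancel. The forecaster expected that path 1 would have the lower barrier.

One convention before any energy: energies are given in electronic energy at ωB97M-V/def2-TZVP//B3LYP-D3(BJ)/def2-SVP in the gas phase, unless something else is named, and a barrier is counted from the separated molecules. On the question of the barriers, the blind forecast that path 1 would have the lower barrier does not hold: the barrier in electronic energy above the separated molecules at ωB97M-V/def2-TZVP//B3LYP-D3(BJ)/def2-SVP in the gas phase on path 2, 16.9 kcal/mol, and that on path 1, 16.9 kcal/mol, are about the same. You can read the gap directly: the barrier in electronic energy above the separated molecules at ωB97M-V/def2-TZVP//B3LYP-D3(BJ)/def2-SVP in the gas phase of path 1 and that of path 2 lie 0.0 kcal/mol apart, which counts as about the same.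

Now follow each path to its saddle point, where the reacting atoms form a ring of six atoms. The optimised structure on path 1 shows C3-C6 at 2.14 Å and C2-C7 at 2.35 Å at the transition state of path 1. For path 2 the geometry has C3-C6 at 2.22 Å and C2-C7 at 2.27 Å at the transition state of path 2. Set the same bond side by side across the two paths. For the bond at the methylene end, C3-C6 at the transition state of path 2, 2.22 Å, is longer than that bond at the transition state of path 1, 2.14 Å. For the bond at the bromine end, C2-C7 at the transition state of path 1, 2.35 Å, is longer than that bond at the transition state of path 2, 2.27 Å.

How far have the new bonds come? A definition is needed here: bond orders are Wiberg bond orders in the IAO basis, at B3LYP-D3(BJ)/def2-SVP. With that measure, the two paths are about the same in the share of its change in bond order that C3-C6 has made and the share of its change in bond order that C2-C7 has made, all at the transition state. Along the reaction coordinate, the transition state is early in both paths. Within the second saddle point, at the transition state of path 2, C3-C6 and C2-C7 are about equally far along.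

What lies at the end of each path? Path 1 comes to a reaction energy of -46.3 kcal/mol in electronic energy between the separate, relaxed molecules of the two sides at ωB97M-V/def2-TZVP//B3LYP-D3(BJ)/def2-SVP in the gas phase on path 1. Path 2 has a reaction energy of -47.3 kcal/mol in electronic energy between the separate, relaxed molecules of the two sides at ωB97M-V/def2-TZVP//B3LYP-D3(BJ)/def2-SVP in the gas phase on path 2.

You may also ask what the level of the geometries says by itself. There, the barrier in electronic energy above the separated molecules at B3LYP-D3(BJ)/def2-SVP in the gas phase on path 2, 11.4 kcal/mol, and that on path 1, 11.1 kcal/mol, are about the same.

And the verdict on the fork is this: path 1 and path 2 lie too close to name a winner.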